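Look at what sits on the reacting atoms in `[CH:2]#[N+:9][O-:7].CN(C)[C:8]#[N:4]>>CN(C)[c:8]1[o:7][n:9][cH:2][n:4]1`: on the left, carbon C2 carries one hydrogen and nothing else, while carbon C8 carries a dimethylamino group, with the amine nitrogen bonded straight to C8.

The step drawn here, read from left to right, is a 1,3-dipolar cycloaddition of a nitrile oxide to a nitrile.

The nitrile oxide is a chain of three atoms. C2 is triple-bonded to N9, N9 bears the formal positive charge, and O7, singly bonded to N9, bears the formal negative charge. The two ends of this chain are C2 and O7, and the hydrogen on C2 is its one substituent. Both reactants are neutral overall as drawn.

The nitrile brings two reacting atoms, C8 and N4, joined by a triple bond. N4 is the terminal atom and bears no substituent. The two methyl groups stand on the amine nitrogen, and none of the bonds of the dimethylamino group is among those that change.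

Two bonds form, one at each end of the chain: C2 forms a new bond to N4, and O7 forms a new bond to C8. C2-N9 and N4-C8, both drawn as triple bonds on the left, end up as bonds of a ring. At the saddle point the reacting atoms C2, N9, O7, C8 and N4 form a ring of five atoms.

The product has a new five-membered ring closed by those two new bonds. C2 now bears its hydrogen between N9 and N4, C8 bears the dimethylamino group between N4 and O7, and the formal charges on N9 and O7 are gone.

Barriers from the separated molecules, in electronic energy, in the gas phase, on geometries optimised at B3LYP-D3(BJ)/def2-SVP. This step's barrier is 15.8 kcal/mol at M06-2X/def2-TZVP and 14.0 kcal/mol at ωB97M-V/def2-TZVP: it moves by -1.8 kcal/mol. In its class, 56 steps computed alike, the same change comes to -2.9 kcal/mol in the median and to between -3.3 kcal/mol and -2.1 kcal/mol in eight of ten: this step lies over the upper end of that span. Add the class's median to a barrier at M06-2X/def2-TZVP: in eight of ten or more of these steps the sum lay within 0.8 kcal/mol of the barrier at ωB97M-V/def2-TZVP; on a next step of the class allow for as much. On this step itself 15.8 kcal/mol with the median added gives 12.9 kcal/mol, 1.1 kcal/mol from the 14.0 kcal/mol at ωB97M-V/def2-TZVP: outside that allowance; without the median added the miss is 1.8 kcal/mol; this step is itself among the 56 steps counted.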